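The groups that sit on the reacting atoms can be read off the reaction as drawn: `[N-:9]=[N+:4]=[O:3].COC[C:1](C(=O)OC)=[CH2:2]>>COC[C@:1]1(C(=O)OC)[N:9]=[N:4][O:3][CH2:2]1`. The step drawn here, read from left to right, is a 1,3-dipolar cycloaddition of nitrous oxide to an alkene. The alkene is `COC[C:1](C(=O)OC)=[CH2:2]`. C1 carries two substituents and no hydrogen: a methoxymethyl group, joined through its methylene carbon, and a methyl ester group, joined through its carbonyl carbon. C2 is a methylene end with two hydrogens and no other group, so all the substitution of the alkene stands on one carbon. Nitrous oxide, `[N-:9]=[N+:4]=[O:3]`, is an open chain of three atoms that bears no substituent. N9 stands at one end with the formal negative charge, N4 stands in the middle with the formal positive charge, and O3 stands at the other end.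

Each end of the chain is joined to one alkene carbon. O3-C2 forms at the methylene end, and N9-C1 forms at the substituted carbon. C2-C1, double in the alkene, drops to a single bond. O3-N4, drawn double in nitrous oxide, drops to a single bond. N9-N4 is drawn as a double bond on both sides of the arrow, and N9 and N4 carry no formal charge in the product. That product, `COC[C@:1]1(C(=O)OC)[N:9]=[N:4][O:3][CH2:2]1`, holds a new five-membered ring, closed by the two new bonds. C1 keeps both of its substituents and is now a stereocentre, drawn with a single configuration; neither reactant has one.

Counted from the separated molecules: electronic energies, gas phase, geometries from B3LYP-D3(BJ)/def2-SVP throughout. The barrier of this step: 32.3 kcal/mol at M06-2X/def2-TZVP; 29.2 kcal/mol at ωB97M-V/def2-TZVP; the move, -3.1 kcal/mol. Eight of ten of the 75 steps of its class computed alike show a move between -3.5 kcal/mol and -2.7 kcal/mol, with a median of -3.1 kcal/mol: this step lies inside that span. A next step of this class computed alike: its barrier at M06-2X/def2-TZVP plus the class's median, give or take 0.4 kcal/mol, is what to expect at ωB97M-V/def2-TZVP: it held in eight of ten or more of these steps. For this step the sum is 29.2 kcal/mol and the barrier at ωB97M-V/def2-TZVP 29.2 kcal/mol: 0.0 kcal/mol apart, within the allowance; without the median added the miss is 3.1 kcal/mol; this step is itself among the 75 steps counted.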